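What does the step `O=[S@:1]1[O:9][CH2:6][CH:5]=[CH:7][C@H:3]1Cc1ccccc1>>O=[S:1]=[O:9].c1ccc(C/[CH:3]=[CH:7]\[CH:5]=[CH2:6])cc1` do to its bonds, and where does it stand in its class? The step drawn here, read from left to right, is a retro-hetero-Diels-Alder loss of sulfur dioxide from a sultine to a diene.

C3-S1 and C6-O9 are the two bonds that have to break, and no new bond joins atoms that stand apart in the reactant. The reactant is the sultine `O=[S@:1]1[O:9][CH2:6][CH:5]=[CH:7][C@H:3]1Cc1ccccc1`, a six-membered ring that runs S1, O9, C6, C5, C7, C3 and back to S1. S1 is a ring sulfur bonded to O9 and C3, and it carries one further oxygen by a double bond. C3 is a ring carbon bearing the benzyl group and one hydrogen. C6 is a methylene carbon bonded to O9. Two molecules stand on the product side. One is sulfur dioxide, `O=[S:1]=[O:9]`, made up of S1, O9 and the further oxygen. The other is the diene `[CH2:6]=[CH:5]/[CH:7]=[CH:3]\Cc1ccccc1`, an open chain C3, C7, C5, C6 with the benzyl group on C3 and a methylene end at C6. C3-C7 rises to a double bond, drawn cis, and C5-C6 rises to a double bond. The ring's double bond C7-C5 drops to a single bond. O9-S1 rises to a double bond.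

Reaction energies are differences between the separate, relaxed molecules of the two sides; the geometries come from B3LYP-D3(BJ)/def2-SVP and stay the same at both levels; the energies are electronic, in the gas phase. This step's reaction energy reads 8.8 kcal/mol at B3LYP/def2-SVP and 17.6 kcal/mol at B3LYP-D3(BJ)/def2-SVP: the reaction energy shifts by +8.8 kcal/mol. Within the class, over 326 counted steps, the shift has its median at +7.7 kcal/mol; +6.0 kcal/mol to +8.9 kcal/mol holds eight of ten; among those counted, this step lies inside that span. As to a further step of the class, the estimate of the reaction energy at B3LYP-D3(BJ)/def2-SVP is the value at B3LYP/def2-SVP plus 7.7 kcal/mol, usually to within 1.7 kcal/mol, as far as that span reaches from the median; what the margin covers is the shift's spread among the counted steps, not the error of either level. On this step: 8.8 kcal/mol plus 7.7 kcal/mol gives 16.5 kcal/mol; the value computed at B3LYP-D3(BJ)/def2-SVP is 17.6 kcal/mol, a gap of 1.1 kcal/mol, inside the margin.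

How often such an estimate holds was counted on some computed cases of the class; for further cases it may hold less often.

The def2-SVP basis is too small for the bonds of oxidised sulfur. B3LYP-D3(BJ)/def2-SVP puts this step's reaction energy too high: on the same geometries ωB97M-V/def2-TZVP gives +10.8 kcal/mol.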